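Both reactants, `C[C:1]1=[C:3](N)[N:5]=[N:2][CH2:9]1` and `N[C:3]1=[C:1](O)[CH2:9][N:2]=[N:5]1`, are five-membered rings made of the atoms C1, C3, N5, N2 and C9. C3 carries an amino group in each, and C9 is the one saturated ring carbon. In the ring opening, written for the methyl member as `C[C:1]1=[C:3](N)[N:5]=[N:2][CH2:9]1>>C[C:1]([C:3](N)=[N+:5]=[N-:2])=[CH2:9]`, the bond C9-N2 breaks. The two nitrogen atoms end as a diazo group on C3, and C9 ends as the terminal carbon of a vinyl group. The single change between the two members is the group on C1, methyl or hydroxy. C1 itself keeps all its neighbours. It stands next to C9, the carbon end of the breaking bond, and next to C3.

From the structures alone, the forecaster reasoned that a hydroxy group on C1 would feed its lone pair into the ring double bond and onward toward N5. It thought this arrangement should stabilise the closed ring, and that a methyl group would offer the ring much weaker support. At the transition state the forecaster pictured the hydroxy group as cross-conjugated with the diazo carbon, where it could help little. The forecaster concluded that the methyl member should open with the lower barrier. It expected a moderate gap, since the donor would be one atom removed from the breaking bond.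

For what follows, energies are given in electronic energy at ωB97M-V/def2-TZVP//B3LYP-D3(BJ)/def2-SVP in the gas phase, unless something else is named, and a barrier is counted from the minimum at the reactant end of the path. On which member opens over which barrier: the blind forecast that the methyl member would have the lower barrier does not hold: the barrier in electronic energy above the minimum at the reactant end of the path at ωB97M-V/def2-TZVP//B3LYP-D3(BJ)/def2-SVP in the gas phase for the hydroxy member, 38.8 kcal/mol, is lower than that for the methyl member, 43.3 kcal/mol. Set side by side, the barrier in electronic energy above the minimum at the reactant end of the path at ωB97M-V/def2-TZVP//B3LYP-D3(BJ)/def2-SVP in the gas phase of the hydroxy member lies 4.5 kcal/mol below that of the methyl member. As to the size of that difference, the blind forecast of 2.0 kcal/mol for the gap by which the methyl member would lie below the other, both barriers taken in electronic energy above the minimum at the reactant end of the path at ωB97M-V/def2-TZVP//B3LYP-D3(BJ)/def2-SVP in the gas phase, came out 6.5 kcal/mol too large.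

The end point of the step comes next, where the reaction energy in electronic energy between the minima at the two ends of the path at ωB97M-V/def2-TZVP//B3LYP-D3(BJ)/def2-SVP in the gas phase for the hydroxy member, 17.3 kcal/mol, is lower than that for the methyl member, 22.7 kcal/mol. On the position of the saddle point along the path, the transition state is late in both members.

The transition states can then be taken atom by atom; the bond orders are of Wiberg's kind, in the IAO basis and the charges are IAO charges, at B3LYP-D3(BJ)/def2-SVP. The bond to ask about is C9-N2, and with it the nitrogen that leaves C9. In the optimised structures the two members are about the same in the share of its change in bond order that C9-N2 has made and the charge on N2, all at the transition state. That leaves C9, the atom joined directly to the substituted carbon. Here the calculation finds that the charge on C9 at the transition state of the methyl member, -0.35 e, is more positive than that at the transition state of the hydroxy member, -0.40 e. Which charge on C9 goes with which barrier in this pair? In this pair the lower barrier in electronic energy above the minimum at the reactant end of the path at ωB97M-V/def2-TZVP//B3LYP-D3(BJ)/def2-SVP in the gas phase goes with the more negative charge on C9 at the transition state.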